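Notes to self, for later. The ylide end first: in `CC[C:4]#[N+:6][CH2-:7]` an ethyl group sits on C4, N6 carries the formal positive charge, and C7 is a bare methylene end with the formal negative charge. The partner is `C1C[CH:3]=[CH:2]O1`, a five-membered ring. The ring oxygen sits directly on C2, and a ring methylene sits next to C3. The whole step as drawn:

`CC[C:4]#[N+:6][CH2-:7].C1C[CH:3]=[CH:2]O1>>CC[C:4]1=[N:6][CH2:7][C@H:3]2CCO[C@@H:2]12`

As drawn, from left to right, this step is a 1,3-dipolar cycloaddition of a nitrile ylide to an alkene.

Reading the product: C4-C2 forms and C7-C3 forms, so a new five-membered ring closes through C4, N6, C7, C3 and C2. C4-N6 drops from a triple to a double bond, while C2-C3 drops to a single bond and stays as the edge shared by the two rings.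

The saddle point and the minima on both sides were optimised at B3LYP-D3(BJ)/def2-SVP. Every other level here is a single point on those geometries. So what do I want to know? How high is the barrier at each level, what is the reaction energy at each, and how far does each barrier stand from the value at the geometry's own level?

The level is B3LYP-D3(BJ)/def2-SVP in the gas phase, the energies are given in electronic energy and a barrier is counted from the separated molecules, unless something else is named. On that footing the step has a 5.2 kcal/mol barrier at B3LYP-D3(BJ)/def2-SVP in the gas phase, in electronic energy, above the separated molecules.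

Now the single points, starting with the two that share a basis set. The first of the pair has a 10.9 kcal/mol barrier at B3LYP/6-31G(d)//B3LYP-D3(BJ)/def2-SVP in the gas phase, in electronic energy, above the separated molecules. The second has a 6.0 kcal/mol barrier at M06-2X/6-31G(d)//B3LYP-D3(BJ)/def2-SVP in the gas phase, in electronic energy, above the separated molecules.

The remaining two levels share one name and differ in basis set. One gives an 8.3 kcal/mol barrier at ωB97X-D/6-311+G(d,p)//B3LYP-D3(BJ)/def2-SVP in the gas phase, in electronic energy, above the separated molecules. The other gives a 9.5 kcal/mol barrier at ωB97X-D/def2-TZVP//B3LYP-D3(BJ)/def2-SVP in the gas phase, in electronic energy, above the separated molecules.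

Now the reaction energies, in the same order. The geometry's own level gives a -72.0 kcal/mol reaction energy at B3LYP-D3(BJ)/def2-SVP in the gas phase, in electronic energy, between the separate, relaxed molecules of the two sides. Next comes a -68.0 kcal/mol reaction energy at B3LYP/6-31G(d)//B3LYP-D3(BJ)/def2-SVP in the gas phase, in electronic energy, between the separate, relaxed molecules of the two sides. Then there is a -81.8 kcal/mol reaction energy at M06-2X/6-31G(d)//B3LYP-D3(BJ)/def2-SVP in the gas phase, in electronic energy, between the separate, relaxed molecules of the two sides. The last pair starts with a -78.2 kcal/mol reaction energy at ωB97X-D/6-311+G(d,p)//B3LYP-D3(BJ)/def2-SVP in the gas phase, in electronic energy, between the separate, relaxed molecules of the two sides. It closes with a -75.9 kcal/mol reaction energy at ωB97X-D/def2-TZVP//B3LYP-D3(BJ)/def2-SVP in the gas phase, in electronic energy, between the separate, relaxed molecules of the two sides.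

Back to the barrier, and how far each level stands from the starting value. From B3LYP-D3(BJ)/def2-SVP to B3LYP/6-31G(d)//B3LYP-D3(BJ)/def2-SVP the barrier, counted from the separated molecules, rises by 5.7 kcal/mol; both barriers are in electronic energy in the gas phase. For the partner on the same basis set, from B3LYP-D3(BJ)/def2-SVP to M06-2X/6-31G(d)//B3LYP-D3(BJ)/def2-SVP the barrier, counted from the separated molecules, moves by 0.8 kcal/mol: the two values count as about the same; both barriers are in electronic energy in the gas phase. Then the last pair: from B3LYP-D3(BJ)/def2-SVP to ωB97X-D/6-311+G(d,p)//B3LYP-D3(BJ)/def2-SVP the barrier, counted from the separated molecules, rises by 3.1 kcal/mol; both barriers are in electronic energy in the gas phase. And for the final level, from B3LYP-D3(BJ)/def2-SVP to ωB97X-D/def2-TZVP//B3LYP-D3(BJ)/def2-SVP the barrier, counted from the separated molecules, rises by 4.3 kcal/mol; both barriers are in electronic energy in the gas phase.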